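`COc1cccc(/[C:1]([CH3:3])=[CH:9]/[CH:5]=[O:6])c1`

Start with the groups on the reacting atoms. C1 carries a methyl group, C3, and a benzene ring with a methoxy group meta to that attachment. C1 is double-bonded to C9, which bears one hydrogen, and C9 is joined to C5, an aldehyde carbon double-bonded to O6. The reaction as drawn is `COc1cccc(/[C:1]([CH3:3])=[CH:9]/[CH:5]=[O:6])c1>>COc1cccc([C:1](=[CH2:3])/[CH:9]=[CH:5]\[OH:6])c1`.

As drawn, from left to right, this step is a [1,5] sigmatropic shift of hydrogen from a methyl group, cis to the carbonyl group, to the oxygen of an enone or enal, giving a dienol.

H3 is one of the three hydrogens on the methyl carbon C3, and O6 is the aldehyde oxygen at the other end of a chain that runs through C1, C9 and C5. The H3-C3 bond breaks and the H3-O6 bond forms. In the same step C3-C1 rises to a double bond, C1-C9 drops to a single bond, C9-C5 rises to a double bond and C5-O6 drops to a single bond. New in the product `[CH2:3]=[C:1](/[CH:9]=[CH:5]\[OH:6])c1cccc(OC)c1` are a terminal methylene at C3 and a hydroxyl group at O6, which sits on C5.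

Gas phase, electronic energies, barriers from the reactant at its lowest located minimum; the geometries come from B3LYP-D3(BJ)/def2-SVP.

From B3LYP/def2-SVP to B3LYP-D3(BJ)/def2-SVP this step's barrier goes from 26.7 kcal/mol to 26.5 kcal/mol: by -0.2 kcal/mol. Computed alike, 225 steps of its class show a median move of -0.3 kcal/mol; eight of ten are found in the span from -0.6 kcal/mol to +0.2 kcal/mol: this step lies inside that span. In the median the class hardly moves, by -0.3 kcal/mol: what matters is the allowance; take what B3LYP/def2-SVP gives for the barrier of a next step computed alike, add the class's median, and the result estimates the B3LYP-D3(BJ)/def2-SVP barrier within an allowance of 0.5 kcal/mol: of the steps counted, eight of ten or more bear that out. With nothing added this step's barriers at B3LYP/def2-SVP and at B3LYP-D3(BJ)/def2-SVP lie 0.2 kcal/mol apart; the class's median added gives a sum of 26.4 kcal/mol, 0.1 kcal/mol away: within the allowance. The 225 steps counted include this step.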